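The bonds to be made and broken can be read from the labelled atoms of `C=C[C:8]#[N+:3][O-:6].CO[C@H](C)[CH:1]=[O:7]>>C=C[C:8]1=[N:3][O:6][C@H:1]([C@@H](C)OC)[O:7]1`.

The step drawn here, read from left to right, is a 1,3-dipolar cycloaddition of a nitrile oxide to a carbonyl group.

C8-O7 and O6-C1 are the two bonds to be made. One molecule is a nitrile oxide: C8 is triple-bonded to N3, N3 carries a formal plus charge, and O6, bonded to N3, carries a formal minus charge. On its other side, C8 bears a vinyl group. The other molecule is an aldehyde, with C1 double-bonded to O7. C1 bears one hydrogen and a side-chain stereocentre, a carbon carrying a methoxy group, a methyl group and its own hydrogen. C8-N3 drops to a double bond, and O7-C1 drops to a single bond. The product is a ring of five atoms, running C8, N3, O6, C1, O7 and back to C8, with no formal charge on N3 or O6. C1 is drawn as a new stereocentre with a defined configuration, and its four substituents are O6, O7, the hydrogen and the side-chain carbon.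

Nothing was optimised in a solvent model: the gas-phase geometries are kept, and the energy in such a model is computed on them as they are; the barriers told here are electronic energies, all at B3LYP-D3(BJ)/def2-SVP; barriers are heights above the separated molecules.

In the gas phase this step's barrier is 7.2 kcal/mol; in a conductor-like polarizable continuum model of acetonitrile it is 10.4 kcal/mol, and the shift is +3.2 kcal/mol.

With 72 steps of this class counted, this change of medium moves the barrier by +2.8 kcal/mol in the median; +2.3 kcal/mol to +3.5 kcal/mol covers eight of ten steps; this step is one of the counted; it lies within that span.

Should a further step of the class come up, the barrier in the gas phase plus 2.8 kcal/mol serves as the estimate of the one in the conductor-like model of acetonitrile, the margin being 0.7 kcal/mol (so far does the span reach from its median); the margin takes up the spread of the shift: how near a continuum model comes to a real solvent is another matter.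

Taking this step as the case, 7.2 kcal/mol plus 2.8 kcal/mol is 10.0 kcal/mol; in the conductor-like model of acetonitrile the calculation finds 10.4 kcal/mol; the two lie 0.4 kcal/mol apart, inside the margin; the barrier in the gas phase, left as it is, lies 3.2 kcal/mol from the value computed in the conductor-like model of acetonitrile.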